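Let us start with what is drawn on the board. The small partner `[CH:8]#[N+:6][O-:7]` has only a hydrogen on C8, then N6 with a positive formal charge and O7 with a negative one. The alkene `CC(C)(C)/[CH:5]=[CH:2]/[N+](=O)[O-]` carries a tert-butyl group on C5 and a nitro group on C2, on opposite sides of the double bond. In the product `CC(C)(C)[C@@H:5]1[CH:8]=[N:6][O:7][C@H:2]1[N+](=O)[O-]` two new bonds are drawn. C8-C5 forms and O7-C2 forms, so a ring of five atoms closes. C8-N6 drops to a double bond and C5-C2 drops to a single bond.

A forecaster who saw only these structures reasoned that a compact dipole meeting a nitro-activated alkene should react over a low barrier. It mistook the carbon for the nucleophilic end of the dipole, which in a nitrile oxide is the oxygen, and reasoned that this carbon would go to the alkene carbon remote from the nitro group, in what it therefore took for an electronically suited pairing. The forecaster thought the tert-butyl group and a slight twist of the alkene would add some cost. For the reaction energy, the forecaster argued that two sigma bonds replacing pi bonds should release much energy. It expected the lost conjugation between alkene and nitro group to temper that release.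

Now we need energies, and a convention for them: what follows is electronic energy at ωB97M-V/def2-TZVP on geometries from B3LYP-D3(BJ)/def2-SVP in the gas phase wherever nothing else is named, with each barrier counted from the separated molecules. For the height of the saddle point we write down a barrier in electronic energy above the separated molecules at ωB97M-V/def2-TZVP//B3LYP-D3(BJ)/def2-SVP in the gas phase that comes to 15.0 kcal/mol. On the barrier, then, the blind forecast of 12.0 kcal/mol for the barrier in electronic energy above the separated molecules at ωB97M-V/def2-TZVP//B3LYP-D3(BJ)/def2-SVP in the gas phase lies 3.0 kcal/mol under the calculated value. Across the whole step the calculation finds a -49.1 kcal/mol reaction energy in electronic energy between the separate, relaxed molecules of the two sides at ωB97M-V/def2-TZVP//B3LYP-D3(BJ)/def2-SVP in the gas phase. The blind forecast of -47.0 kcal/mol for the reaction energy in electronic energy between the separate, relaxed molecules of the two sides at ωB97M-V/def2-TZVP//B3LYP-D3(BJ)/def2-SVP in the gas phase lies 2.1 kcal/mol over the calculated value.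

From where do we count? The two partners can form a complex on the way, and from that zero we get a barrier in electronic energy above the complex of the two partners at ωB97M-V/def2-TZVP//B3LYP-D3(BJ)/def2-SVP in the gas phase that comes to 20.5 kcal/mol. At the geometry's own level, counted from the complex of the two partners the barrier in electronic energy at B3LYP-D3(BJ)/def2-SVP in the gas phase is 8.5 kcal/mol higher than counted from the separated molecules. One caution: in a basis of this size each partner borrows the other's basis functions once the two are close, which lowers the complex and the transition state by a few kcal/mol against the separated molecules (basis-set superposition).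

Next we keep the geometries and change the level: the barrier in electronic energy above the separated molecules in the gas phase, always with the saddle point and the minima on both sides as optimised at B3LYP-D3(BJ)/def2-SVP, comes to 10.3 kcal/mol at B3LYP-D3(BJ)/def2-SVP, 15.1 kcal/mol at M06-2X/6-311+G(d,p), 14.0 kcal/mol at ωB97X-D/def2-SVP and 15.0 kcal/mol at ωB97M-V/def2-TZVP. As shifts, set against B3LYP-D3(BJ)/def2-SVP, M06-2X/6-311+G(d,p)//B3LYP-D3(BJ)/def2-SVP raises the barrier, counted from the separated molecules, by 4.9 kcal/mol, both in electronic energy in the gas phase. Likewise, set against B3LYP-D3(BJ)/def2-SVP, ωB97X-D/def2-SVP//B3LYP-D3(BJ)/def2-SVP raises the barrier, counted from the separated molecules, by 3.7 kcal/mol, both in electronic energy in the gas phase.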